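`FC(F)(F)[C:7]#[N+:8][O-:6].CC(=O)O[CH:9]=[C:5](C)C>>CC(=O)O[C@@H:9]1[O:6][N:8]=[C:7](C(F)(F)F)[C:5]1(C)C`

`FC(F)(F)[C:7]#[N+:8][O-:6].COC(=O)[CH:9]=[C:5](C)C>>COC(=O)[C@H:9]1[O:6][N:8]=[C:7](C(F)(F)F)[C:5]1(C)C`

One class holds both reactions shown: taken from left to right as drawn, either one is a 1,3-dipolar cycloaddition of a nitrile oxide to an alkene.

The acetoxy member and the methoxycarbonyl member share their nitrile oxide on the left-hand side: a trifluoromethyl group on C7, a triple bond C7-N8, and O6 bound to N8, with a formal plus charge on N8 and a formal minus charge on O6. Each left-hand side also holds an alkene with a double bond C5-C9, where C5 carries two methyl groups and C9 carries one hydrogen and the group that varies. Each right-hand side is a single molecule with a five-membered ring of O6, N8, C7, C5 and C9. Two bonds are new there: C7-C5 forms between the nitrile carbon and the alkene carbon with the two methyl groups, and O6-C9 forms between the oxide oxygen and the other alkene carbon. C5-C9 drops to a single bond, C7-N8 is a double bond on the right-hand side, and the formal charges on N8 and O6 are gone. The one change between the members stands on C9, an atom whose bonds change, on both sides of the arrow. In the acetoxy member C9 carries an acetoxy group, bound through its single-bonded oxygen; on the right-hand side C9 thus bears two oxygens, O6 and that one. In the methoxycarbonyl member C9 carries a methoxycarbonyl group, bound through its carbonyl carbon, and on the right-hand side O6 is the one oxygen on C9.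

What is compared throughout is the electronic reaction energy in the gas phase; reactants and products keep the structures optimised at B3LYP-D3(BJ)/def2-SVP, at whichever level their energy is computed; a reaction energy is, for both members, the difference between the separate, relaxed molecules of the two sides, left-hand side subtracted from right-hand side; two reaction energies within 1.0 kcal/mol of each other are too close to call; otherwise the more negative one is named as the lower. At B3LYP/def2-SVP the reaction energy of the acetoxy member is -42.2 kcal/mol and that of the methoxycarbonyl member -33.3 kcal/mol; the two differ by 8.9 kcal/mol, with the acetoxy member the lower. At B3LYP-D3(BJ)/def2-SVP the acetoxy member shows a reaction energy of -51.1 kcal/mol, the methoxycarbonyl member one of -42.3 kcal/mol: the acetoxy member is lower in reaction energy by 8.8 kcal/mol. The difference, the methoxycarbonyl member's reaction energy less the acetoxy member's, is itself a reaction energy: that of a formal exchange, the methoxycarbonyl member's reaction run forwards and the acetoxy member's run backwards. As the level changes, the acetoxy member's reaction energy shifts by -8.9 kcal/mol, the methoxycarbonyl member's by -9.0 kcal/mol; that takes the difference from +8.9 kcal/mol to +8.8 kcal/mol: a change of 0.1 kcal/mol. For 935 counted pairs from 1,017 reactions of the class, one reaction energy shifts by 7.4 kcal/mol and a pair's difference by 0.6 kcal/mol (median sizes); in eight pairs out of ten the difference changes by 1.2 kcal/mol at most; a lower member is named at B3LYP/def2-SVP in 645 pairs; at B3LYP-D3(BJ)/def2-SVP that member stays lower in 575, gives way in 8, and the call is too close in 62; this pair was itself counted for the class. If a pair is a new one of this class, carry the difference at B3LYP/def2-SVP over unchanged; eight times out of ten the difference at B3LYP-D3(BJ)/def2-SVP lies within 1.2 kcal/mol of that; of the 645 ranked pairs the ranking survives in 575; a difference changes by 0.6 kcal/mol in the median, a reaction energy on its own shifts by 7.4 kcal/mol: at least twice as much; the accuracy of either level is not what these counts test. In this pair the difference changes by 0.1 kcal/mol, within the rule's 1.2 kcal/mol; the acetoxy member stays the lower member, at B3LYP/def2-SVP and at B3LYP-D3(BJ)/def2-SVP.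

How often such an estimate holds was counted on some computed cases of the class; for further cases it may hold less often.

B3LYP-D3(BJ)/def2-SVP puts the reaction energies too high: on the same geometries ωB97M-V/def2-TZVP gives -59.5 kcal/mol for the acetoxy member and -50.6 kcal/mol for the methoxycarbonyl member.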